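Two bonds have to be made in `[CH:1]#[N+:3][S-:4].CN(c1ccccc1)[C:7]#[N:9]>>CN(c1ccccc1)[c:7]1[s:4][n:3][cH:1][n:9]1`, C1-N9 and S4-C7, and no bond is broken outright: what gives way is bond order, in C1-N3 and in N9-C7. As drawn, from left to right, this step is a 1,3-dipolar cycloaddition of a nitrile sulfide to a nitrile.

The nitrile sulfide `[CH:1]#[N+:3][S-:4]` is a chain of three heavy atoms. C1 stands at one end and carries a hydrogen. A triple bond joins it to N3, which bears the formal positive charge. A single bond joins N3 to S4, the other end of the chain, and S4 bears the formal negative charge. The nitrile `CN(c1ccccc1)[C:7]#[N:9]` has its triple bond between C7 and N9. N9 is the terminal atom of the cyano group and carries no substituent. C7 is attached to an amine nitrogen, and that nitrogen bears a methyl group and a phenyl ring, which keep their bonds on both sides of the equation.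

The two ends of the chain meet the two atoms of the cyano group in a definite pairing: the carbon end, C1, takes N9, and the sulfur end, S4, takes C7. The product `CN(c1ccccc1)[c:7]1[s:4][n:3][cH:1][n:9]1` holds a new ring of five atoms, closed by C1-N9 and S4-C7, and no formal charge remains. Written with alternating bonds, this ring has C1-N3 and N9-C7 as double bonds, C1 still bears its hydrogen, and C7 still bears the amine nitrogen.

Both barriers are electronic energies in the gas phase, counted from the separated molecules, on geometries from B3LYP-D3(BJ)/def2-SVP. This step's barrier reads 11.2 kcal/mol at M06-2X/def2-TZVP and 9.5 kcal/mol at ωB97M-V/def2-TZVP, a move by -1.7 kcal/mol. For that change the class's median is -1.7 kcal/mol over 32 steps computed alike; eight of ten lie between -1.9 kcal/mol and -1.0 kcal/mol; this step lies inside that span. In eight of ten or more of these steps the class's median, added to the barrier at M06-2X/def2-TZVP, gave the barrier at ωB97M-V/def2-TZVP to within 0.7 kcal/mol: on a next step of the class computed alike allow for that much. For this step too the sum came within the allowance: 9.5 kcal/mol, 0.0 kcal/mol from its barrier at ωB97M-V/def2-TZVP; taken as it is, the barrier at M06-2X/def2-TZVP misses that at ωB97M-V/def2-TZVP by 1.7 kcal/mol; this step is one of the 32 steps counted.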